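`COC(OC)[C:6]1=[CH:1][CH2:4][C:7](=O)[O:2][CH2:5]1`

C4-C7 and C5-O2 are the two bonds that have to break in `COC(OC)[C:6]1=[CH:1][CH2:4][C:7](=O)[O:2][CH2:5]1>>COC(OC)[C:6]([CH:1]=[CH2:4])=[CH2:5].O=[C:7]=[O:2]`, and no new bond joins atoms that stand apart in the reactant. The step drawn here, read from left to right, is a retro-hetero-Diels-Alder loss of carbon dioxide from a 3,6-dihydro-2-pyranone to a diene. The reactant `COC(OC)[C:6]1=[CH:1][CH2:4][C:7](=O)[O:2][CH2:5]1` is a cyclic ester with a six-membered ring, whose members run C6, C1, C4, C7, O2, C5 and back to C6. The ring holds one carbon-carbon double bond, C1-C6, between a carbon that bears no hydrogen, C6, and a carbon that bears one, C1. C4 and C5 are ring methylene groups: C4 stands between C1 and the carbonyl carbon C7, and C5 stands between C6 and the ring oxygen O2. C7 carries the exocyclic carbonyl oxygen and is bonded to O2, and these atoms make up the ester linkage. The ring has one substituent, a dimethoxymethyl group on C6, whose acetal carbon bears one hydrogen and two methoxy groups. With C4-C7 and C5-O2 broken, the ring is open and two molecules stand apart. C4-C1 rises to a double bond, C6-C5 rises to a double bond, and C1-C6 drops to a single bond. The diene `[CH2:4]=[CH:1][C:6](=[CH2:5])C(OC)OC` has C4 and C5 as its methylene ends, one hydrogen on C1, and the dimethoxymethyl group on C6. O2-C7 rises to a double bond, and C7 bears two double-bonded oxygens in carbon dioxide, `O=C=O`. Both barriers are electronic energies in the gas phase, counted from the reactant at its lowest located minimum, on geometries from B3LYP-D3(BJ)/def2-SVP. -1.1 kcal/mol: by so much this step's barrier moves from M06-2X/def2-TZVP, 46.0 kcal/mol, to ωB97M-V/def2-TZVP, 44.9 kcal/mol. Over 476 steps of the class, computed alike, that change has a median of -1.4 kcal/mol; its middle eight tenths run from -1.8 kcal/mol to -0.9 kcal/mol: this step lies inside that span. Add the class's median to a barrier at M06-2X/def2-TZVP: in eight of ten or more of these steps the sum lay within 0.5 kcal/mol of the barrier at ωB97M-V/def2-TZVP; on a next step of the class allow for as much. This step's own sum, 44.6 kcal/mol, misses its barrier at ωB97M-V/def2-TZVP by 0.3 kcal/mol: within the allowance.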